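In the reaction drawn as `Cc1cccc([C:7]#[N+:5][S-:9])c1.C[C:6]#[CH:1]>>Cc1cccc(-[c:7]2[n:5][s:9][c:6](C)[cH:1]2)c1`, a benzene ring sits on C7, a methyl group sits on C6, and C1 carries a hydrogen. The step drawn here, read from left to right, is a 1,3-dipolar cycloaddition of a nitrile sulfide to an alkyne.

The nitrile sulfide, `Cc1cccc([C:7]#[N+:5][S-:9])c1`, contains a chain of three atoms, C7, N5 and S9, in that sequence. C7 is joined to N5 by a triple bond, and N5 is joined to S9 by a single bond. The formal charges stand on the two heteroatoms of this chain: plus on N5 and minus on S9. The benzene ring on C7 bears a methyl group of its own, meta to the ring carbon attached to C7, and that group stands on no atom that changes its bonding in this step. The alkyne, `[CH:1]#[C:6]C`, has a triple bond between C6 and C1, and its two ends differ as drawn: C6 bears the methyl group and C1 bears the hydrogen.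

The labels pair the ends of the two molecules. C7-C1 forms between the carbon end of the chain and the hydrogen-bearing alkyne carbon. S9-C6 forms between the sulfur end of the chain and the methyl-bearing alkyne carbon. C7-N5 and C1-C6, each drawn as a triple bond on the left, are bonds of the new ring on the right. The product, `Cc1cccc(-[c:7]2[cH:1][c:6](C)[s:9][n:5]2)c1`, holds a five-membered ring of C7, N5, S9, C6 and C1 and has no formal charges: C7 keeps the benzene ring, C6 the methyl group and C1 the hydrogen, while N5 and S9 bear no substituent.

Barriers from the separated molecules, in electronic energy, in the gas phase, on geometries optimised at B3LYP-D3(BJ)/def2-SVP. 13.9 kcal/mol at M06-2X/def2-TZVP, 12.3 kcal/mol at ωB97M-V/def2-TZVP: this step's barrier moves by -1.6 kcal/mol between the two. Eight of ten of the 298 steps of its class computed alike show a move between -2.5 kcal/mol and -1.2 kcal/mol, with a median of -1.8 kcal/mol: this step lies inside that span. Add the class's median to a barrier at M06-2X/def2-TZVP: in eight of ten or more of these steps the sum lay within 0.7 kcal/mol of the barrier at ωB97M-V/def2-TZVP; on a next step of the class allow for as much. Tried on this step: 12.1 kcal/mol expected, 12.3 kcal/mol found at ωB97M-V/def2-TZVP: off by 0.2 kcal/mol, inside the allowance.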